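Which bonds have to be made and which broken in `Clc1ccccc1[N:7]=[N+:4]=[N-:1].CO/[CH:8]=[CH:5]/[N+](=O)[O-]>>CO[C@H:8]1[N:7](c2ccccc2Cl)[N:4]=[N:1][C@@H:5]1[N+](=O)[O-]`? The labels give the answer. N7, the nitrogen that carries the chlorophenyl ring, joins C8, the carbon that carries the methoxy group: N7-C8 forms. N1, the terminal nitrogen, joins C5, the carbon that carries the nitro group: N1-C5 forms. C8-C5 drops to a single bond, and N7-N4 drops to a single bond. Each atom pair bonded on the left is still bonded on the right, so nothing comes apart. In the drawn product N7, N4, N1, C5 and C8 make up a ring of five atoms. The step drawn here, read from left to right, is a 1,3-dipolar cycloaddition of an azide to an alkene.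

The drawing gives no energy, and two things stay open. How high is the barrier on these structures? And how far does that number differ from one level to another? Before any number, the origin of the structures has to be known. The saddle point, where the reacting atoms form a ring of five atoms, and the minima on both sides were optimised at B3LYP-D3(BJ)/def2-SVP; each other level here is a single point on those geometries. The convention needs pinning down as well: the level is B3LYP-D3(BJ)/def2-SVP in the gas phase, the energies are given in electronic energy and a barrier is counted from the separated molecules, unless something else is named.

What does a change of level do to the barrier on these fixed structures? Take B3LYP/6-31G(d) as the opening case: with B3LYP-D3(BJ)/def2-SVP as the reference, B3LYP/6-31G(d)//B3LYP-D3(BJ)/def2-SVP gives a barrier, counted from the separated molecules, that is 6.8 kcal/mol higher, in electronic energy in the gas phase. What about B3LYP/def2-SVP? With B3LYP-D3(BJ)/def2-SVP as the reference, B3LYP/def2-SVP//B3LYP-D3(BJ)/def2-SVP gives a barrier, counted from the separated molecules, that is 8.3 kcal/mol higher, in electronic energy in the gas phase. The next pair of levels shares one functional and differs in basis set. Does M06-2X/6-31G(d) shift the number? With B3LYP-D3(BJ)/def2-SVP as the reference, M06-2X/6-31G(d)//B3LYP-D3(BJ)/def2-SVP gives a barrier, counted from the separated molecules, that is 2.3 kcal/mol higher, in electronic energy in the gas phase. The same question goes to M06-2X/def2-TZVP. With B3LYP-D3(BJ)/def2-SVP as the reference, M06-2X/def2-TZVP//B3LYP-D3(BJ)/def2-SVP gives a barrier, counted from the separated molecules, that is 7.5 kcal/mol higher, in electronic energy in the gas phase. What remains is PBE0-D3(BJ)/def2-SVP. With B3LYP-D3(BJ)/def2-SVP as the reference, PBE0-D3(BJ)/def2-SVP//B3LYP-D3(BJ)/def2-SVP moves the barrier, counted from the separated molecules, by no more than 0.5 kcal/mol, in electronic energy in the gas phase: the two values count as about the same.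

Shifts are differences, and the height itself still has to be asked for. How high is the barrier at each level? Level after level on the same structures (the saddle point and the minima on both sides, from B3LYP-D3(BJ)/def2-SVP), the barrier in electronic energy above the separated molecules in the gas phase reads 13.2 kcal/mol at B3LYP-D3(BJ)/def2-SVP, 20.0 kcal/mol at B3LYP/6-31G(d), 21.5 kcal/mol at B3LYP/def2-SVP, 15.5 kcal/mol at M06-2X/6-31G(d), 20.7 kcal/mol at M06-2X/def2-TZVP and 12.7 kcal/mol at PBE0-D3(BJ)/def2-SVP.

One quantity is still open: how do the two sides of the reaction stand against each other at each level? The step has a reaction energy that comes to -21.2 kcal/mol between the separate, relaxed molecules of the two sides, in electronic energy at B3LYP-D3(BJ)/def2-SVP in the gas phase. Next comes a reaction energy that comes to -13.9 kcal/mol between the separate, relaxed molecules of the two sides, in electronic energy at B3LYP/6-31G(d)//B3LYP-D3(BJ)/def2-SVP in the gas phase. Then the calculation has a reaction energy that comes to -12.6 kcal/mol between the separate, relaxed molecules of the two sides, in electronic energy at B3LYP/def2-SVP//B3LYP-D3(BJ)/def2-SVP in the gas phase. The next entry is a reaction energy that comes to -28.1 kcal/mol between the separate, relaxed molecules of the two sides, in electronic energy at M06-2X/6-31G(d)//B3LYP-D3(BJ)/def2-SVP in the gas phase. Beside it stands a reaction energy that comes to -22.0 kcal/mol between the separate, relaxed molecules of the two sides, in electronic energy at M06-2X/def2-TZVP//B3LYP-D3(BJ)/def2-SVP in the gas phase. The remaining level brings a reaction energy that comes to -28.1 kcal/mol between the separate, relaxed molecules of the two sides, in electronic energy at PBE0-D3(BJ)/def2-SVP//B3LYP-D3(BJ)/def2-SVP in the gas phase.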